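The molecule as drawn is an aziridine, a three-membered ring of one nitrogen and two carbons, whose nitrogen carries a formyl group. The step turns it into three molecules: dihydrogen, carbon monoxide and the ring imine.

`C1[N:8]([CH:1]=[O:3])[CH2:5]1>>[H][H].C1[N:8]=[CH:5]1.[O+:3]#[C-:1]`

Three bonds break, C1-H1, C5-H5 and C1-N8, and one bond, H1-H5, forms. In the calculation the product end of the path is one complex in which the product molecules lie side by side.

Reactant end of the path, transition state, product end: in that order, the Wiberg orders (IAO basis, at B3LYP-D3(BJ)/def2-SVP) of the bonds that change: H1-H5 0.00, 0.60, 0.99; C1-H1 0.89, 0.27, 0.01; C5-H5 0.95, 0.30, 0.00; C1-N8 1.14, 0.44, 0.02; O3-C1 1.81, 2.31, 2.52; N8-C5 0.96, 1.49, 1.95. Among H1-H5, C1-H1, C5-H5 and C1-N8, none of the bonds that form or break is clearly ahead at the transition state: each has gone through 60% to 70% of its change in bond order. The synchronicity at the transition state is 0.96: it is counted only over the bonds that form or break (H1-H5, C1-H1, C5-H5 and C1-N8), not over those that only change their order, and 1 would mean that all of them have gone through the same share of their change in bond order. In the mode that belongs to the single imaginary frequency of 880i cm-1 at the transition state, C5-H5 has the largest share of the stretching of the four forming and breaking bonds: 48%. C5-H5 is the bond between a ring carbon next to the nitrogen and one of its hydrogens.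

The IAO charges on the named atoms, at B3LYP-D3(BJ)/def2-SVP, in e, again at the reactant end of the path, the transition state and the product end: O3 -0.42, -0.21, -0.17; C1 0.31, 0.23, 0.16; H1 0.09, 0.05, 0.01; H5 0.13, -0.02, -0.01; C5 -0.16, -0.04, 0.03; N8 -0.24, -0.27, -0.25. For the hydrogen that leaves the ring carbon and ends in the dihydrogen molecule, the largest shift toward negative charge among the named atoms on the way to the transition state is H5's: 0.15 e. O3 is the oxygen of the formyl group, joined to C1 alone; it lies outside the ring of five atoms at the transition state, and it is separated from C5-H5 by the carbonyl carbon and the nitrogen. At this formyl oxygen, on the way to the transition state O3 has become more positive by 0.21 e: the largest such shift among the named atoms. For the loss of dihydrogen and carbon monoxide from the formyl aziridine the calculation gives a barrier of 83.9 kcal/mol in electronic energy above the minimum at the reactant end of the path at ωB97M-V/def2-TZVP//B3LYP-D3(BJ)/def2-SVP in the gas phase.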